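`[H]/[N:7]=[CH:11]/[C:8]1(C)O[CH:2]1C.[H][H]>>C[CH2:2]O/[C:8](C)=[CH:11]/[NH2:7]` is the first reaction, and `C[C:10](O)=[O:9].C=[CH:13][O:4]N>>C=[CH:13][O:9][C:10](C)(O)[O:4]N` is the second. I read any scheme the way I check a bottle, atom by atom, asking what is attached to what. In the first reaction, C2 and C8 are ring carbons. Their ring has three members, and the third member is an unlabelled oxygen. C2 carries a methyl group and one hydrogen. C8 carries a methyl group and, outside the ring, C11. C11 is the carbon of an imine: it bears one hydrogen and a double bond to N7. N7 is the imine nitrogen, with an unnamed hydrogen of its own. Ha and Hb are the two atoms of the hydrogen molecule, the partner of the ring compound.

In the second reaction, C10 is the carboxyl carbon of acetic acid. It bears a methyl group, a hydroxyl group and O9, the carbonyl oxygen, held by a double bond. The partner is a vinyl compound. C13 is the inner carbon of its vinyl group: it bears one hydrogen, a double bond to a methylene end, and O4. O4 is the oxygen between C13 and the nitrogen of an amino group.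

Now the changes, starting again with the ring compound. C2-C8 breaks, and the ring opens. Ha-Hb breaks as well. In the same step, C2-Hb forms and N7-Ha forms. N7-C11 drops to a single bond, and C8-C11 rises to a double bond. C2, Hb, Ha, N7, C11 and C8 make up a ring of six reacting atoms at the transition state. The oxygen that linked C2 and C8 in the ring still links them in the product, now in an open chain. C2 has become the methylene carbon of an ethyl group on that oxygen, and it carries Hb. C8 bears its methyl group, the oxygen and the double bond to C11. C11 bears N7, which is now an amino group carrying Ha. The three-membered ring and the imine are gone; an ether oxygen on a carbon-carbon double bond and an amino group on that same double bond are there in their place.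

The second reaction is a swap among oxygen and carbon atoms. C10-O4 forms and O9-C13 forms. C13-O4 breaks, and C10-O9 drops to a single bond. C10, O9, C13 and O4 make up a ring of four reacting atoms at the transition state. In the product the vinyl group sits on O9, having left O4. O4, with its amino group, sits on C10. C10 ends with four single bonds, to its methyl group, its hydroxyl group, O9 and O4. The carbonyl group is gone. The vinyl double bond and the nitrogen-oxygen bond come through unchanged, and so do the methyl and hydroxyl groups on C10.

Now the two schemes next to each other. Two bonds form in each reaction; two break in the first reaction and one in the second. Each drawing starts with a double bond from carbon to another element, and each ends with that bond single: to nitrogen in the first reaction, to oxygen in the second. Each product is an open chain. The two differ in plenty besides. The first reaction starts from a three-membered ring, cuts a carbon-carbon bond and makes a new carbon-carbon double bond elsewhere in the skeleton. In the second reaction every changing bond runs between carbon and oxygen.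

With the two drawings side by side, in the first reaction a hydrogen is among the atoms whose bonds form or break, in the second reaction none is; both start from two molecules and end as one; the two are paired because their electronic barriers lie within 5.0 kcal/mol, their heavy atoms within three, they share no molecule and are not of one class.

Each barrier is counted from the separated molecules; all stand at ωB97M-V/def2-TZVP on geometries from B3LYP-D3(BJ)/def2-SVP in the gas phase. Temperature 298.15 K; zero-point and thermal terms from a frequency calculation at B3LYP-D3(BJ)/def2-SVP.

The barrier of the first reaction, kind by kind, in kcal/mol: 63.9 (electronic energy), 66.0 (with zero-point energy), 63.9 (enthalpy), 73.3 (free energy, harmonic, 1 atm), 71.6 (free energy, low modes after Grimme, 1 M). From electronic energy to free energy, the second reaction's barrier in kcal/mol reads 62.6 (electronic energy), 62.5 (zero-point energy added), 61.6 (enthalpy), 75.9 (free energy, harmonic, 1 atm), 73.8 (free energy, low modes after Grimme, 1 M).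

At 298.15 K a move of the standard state from 1 atm to 1 M takes 1.9 kcal/mol (RT ln 24.46) off both free-energy barriers: two molecules become one saddle point in each reaction. The low modes' treatment after Grimme moves the first reaction's barrier by +0.2 and the second's by -0.2 kcal/mol in the last step, apart from the standard state.

The first reaction's barrier is the higher by 1.3 kcal/mol in electronic energy and the lower by 2.2 kcal/mol in free energy (low modes after Grimme, 1 M): the two have changed places. Zero-point energy gives +2.2, the step to enthalpy -1.2, the step to free energy -4.9 and the last step +0.4 kcal/mol to the first reaction's barrier less the second's; a plus raises the first reaction's barrier against the second's. No other step moves the gap as far as the step to free energy does; among pairs of this kind (a hydrogen at the changing bonds in one reaction alone; both from two molecules to one) chosen as this one is, computed alike, in which one step leads at all, it is that step in 42 of every 100; the step to free energy and zero-point energy pull against each other. Going from enthalpy to free energy (harmonic, 1 atm) moves the second reaction's barrier by +14.3 and the first reaction's by +9.4 kcal/mol: the second reaction's step is the higher by 4.9 kcal/mol. The first reaction: translation +8.4, rotation +0.9, vibrations +0.1 kcal/mol: together the step of +9.4 kcal/mol from enthalpy to free energy (harmonic, 1 atm). The second reaction's step from enthalpy to free energy (harmonic, 1 atm), +14.3 kcal/mol, by its parts: +10.8 from translation, +5.8 from rotation, -2.3 kcal/mol from vibrations. The gap between the two steps comes from the motion of whole molecules (translation and rotation), 7.3 kcal/mol; 2.4 kcal/mol of it is taken back by the vibrations; in 82 of 100 pairs of this kind in which this step leads the larger of the two differences comes from the motion of whole molecules. In this pair the two zero-point steps stand the other way round; in 67 of 100 pairs of this kind the zero-point step is the lower where a hydrogen is among the atoms whose bonds form or break; this share is counted over all pairs of the kind, and asks only which zero-point step is the lower.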